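`C[Se@@:7](=[O:5])[C@@:8]1(C=O)CCCCC[CH2:9]1`

Start with what is drawn. C8 is a carbon of a seven-membered ring, and it carries both the aldehyde group and the selenium. Se7 bears a methyl group and the oxygen O5. C9, the ring neighbour of C8, bears the hydrogen H9. The step as drawn is `C[Se@@:7](=[O:5])[C@@:8]1(C=O)CCCCC[CH2:9]1>>C[Se:7][OH:5].O=C[C:8]1=[CH:9]CCCCC1`. The step drawn here, read from left to right, is a selenoxide syn elimination.

The H9-O5 bond forms, while H9-C9 and C8-Se7 break. C9-C8 rises to a double bond and Se7-O5 drops to a single bond. At the transition state the reacting atoms form a ring of five atoms, and the aldehyde's carbonyl group is s-cis to the forming C9-C8 double bond.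

The forecaster reasoned that the aldehyde group would make the C8-Se7 bond easy to let go of. It reasoned that conjugation with the aldehyde should stabilize the new double bond. The forecaster thought the ring flexible enough to bring H9 syn to the selenium. The forecaster judged the selenoxide a high-energy species with a weak selenium-oxygen bond. The forecaster expected some cost from the new alkene in the ring. The forecaster concluded that the elimination should have a barrier to climb and should end downhill.

Now for the figures: what follows is electronic energy at ωB97M-V/def2-TZVP on geometries from B3LYP-D3(BJ)/def2-SVP in the gas phase, with each barrier counted from the reactant at its lowest located minimum, wherever nothing else is named. The calculation finds a barrier that comes to 19.7 kcal/mol in electronic energy above the reactant at its lowest located minimum at ωB97M-V/def2-TZVP//B3LYP-D3(BJ)/def2-SVP in the gas phase. On the height of the climb, the blind forecast of 18.0 kcal/mol for the barrier in electronic energy above the reactant at its lowest located minimum at ωB97M-V/def2-TZVP//B3LYP-D3(BJ)/def2-SVP in the gas phase proved 1.7 kcal/mol too low, which counts as a hit.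

The path itself starts from a minimum of its own. Taken from there, the same saddle point shows a barrier that comes to 17.8 kcal/mol in electronic energy above the minimum at the reactant end of the path at ωB97M-V/def2-TZVP//B3LYP-D3(BJ)/def2-SVP in the gas phase.

Next, the geometries stay and the method changes: with the saddle point and the minima on both sides kept as optimised at B3LYP-D3(BJ)/def2-SVP, the barrier in electronic energy above the reactant at its lowest located minimum in the gas phase comes to 8.5 kcal/mol at B3LYP-D3(BJ)/def2-SVP, 11.3 kcal/mol at B3LYP-D3(BJ)/def2-TZVP, 19.1 kcal/mol at M06-2X/def2-TZVP, 19.1 kcal/mol at ωB97X-D/def2-TZVP and 19.7 kcal/mol at ωB97M-V/def2-TZVP. Set against the geometry's own level, in electronic energy in the gas phase, the change from B3LYP-D3(BJ)/def2-SVP to B3LYP-D3(BJ)/def2-TZVP//B3LYP-D3(BJ)/def2-SVP raises the barrier, counted from the reactant at its lowest located minimum, by 2.8 kcal/mol. Two further comparisons of the same kind come next. In the first, in electronic energy in the gas phase, the change from B3LYP-D3(BJ)/def2-SVP to M06-2X/def2-TZVP//B3LYP-D3(BJ)/def2-SVP raises the barrier, counted from the reactant at its lowest located minimum, by 10.6 kcal/mol. In the second, in electronic energy in the gas phase, the change from B3LYP-D3(BJ)/def2-SVP to ωB97X-D/def2-TZVP//B3LYP-D3(BJ)/def2-SVP raises the barrier, counted from the reactant at its lowest located minimum, by 10.6 kcal/mol.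

The medium comes last among the settings. Here, going from the gas phase to a conductor-like polarizable continuum model of acetonitrile at B3LYP-D3(BJ)/def2-SVP, in electronic energy, raises the barrier, counted from the reactant at its lowest located minimum, by 2.0 kcal/mol. Alongside it, going from the gas phase to the SMD (solvation model based on density) continuum model of acetonitrile at B3LYP-D3(BJ)/def2-SVP, in electronic energy, raises the barrier, counted from the reactant at its lowest located minimum, by 2.1 kcal/mol. Then comes one more medium: going from the gas phase to a conductor-like polarizable continuum model of toluene at B3LYP-D3(BJ)/def2-SVP, in electronic energy, raises the barrier, counted from the reactant at its lowest located minimum, by 1.2 kcal/mol.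

That leaves where the step leads. The step has a -15.2 kcal/mol reaction energy in electronic energy between the minima at the two ends of the path at B3LYP-D3(BJ)/def2-SVP in the gas phase. It also has a -11.8 kcal/mol reaction energy in electronic energy between the minima at the two ends of the path at ωB97M-V/def2-TZVP//B3LYP-D3(BJ)/def2-SVP in the gas phase. Its products show a -4.9 kcal/mol reaction energy in electronic energy between the separate, relaxed molecules of the two sides at ωB97M-V/def2-TZVP//B3LYP-D3(BJ)/def2-SVP in the gas phase. The blind forecast of -12.0 kcal/mol for the reaction energy in electronic energy between the separate, relaxed molecules of the two sides at ωB97M-V/def2-TZVP//B3LYP-D3(BJ)/def2-SVP in the gas phase proved 7.1 kcal/mol too low.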